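How well can someone who sees only the structures of this ring closure judge its barrier and its transition state?

Let us begin with what the forecaster could see and what it could not. It had the two drawn structures, the bonds that change, the level, the medium and the question. It had no number of the calculation. Partner A is `C/[N+:5]([O-:3])=[N:1]/C(F)(F)F`, which bears N1, O3 and N5, and partner B is `[CH2:8]=[CH:6]OC`, which bears C6 and C8. In the drawing, N1 carries the trifluoromethyl group, N5 carries the methyl group and O3, C6 carries the methoxy group, and C8 is a methylene end. Two new bonds form, N1-C6 and O3-C8, and a ring of five atoms closes, made of C6, N1, N5, O3 and C8.

Now let us walk through the forecaster's reasoning. The forecaster reasoned that the trifluoromethyl group would pull down the empty orbital of partner A. It expected the methoxy group to push electrons into the alkene of partner B. The forecaster concluded that the filled orbital of partner B should meet the empty orbital of partner A. The forecaster reasoned that C6 would carry positive charge beside the methoxy oxygen, so that N1-C6 would stay the longer forming bond and O3-C8 would close more tightly. The forecaster expected a reluctant dipole in partner A to push the barrier up, and it expected the two substituents to pull the barrier back down. The forecaster concluded that the transition state should be early, with the forming bonds still long and both partners kept close to their starting shapes.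

With that reasoning laid out, let us go to the saddle point and start with the two forming bonds. The optimised structure has N1-C6 at 2.16 Å at the transition state. The forecast of 2.32 Å for N1-C6 was 0.16 Å too long. The other forming bond comes in with O3-C8 at 1.97 Å. The forecast of 2.05 Å for O3-C8 was 0.08 Å too long, which counts as a hit.

Lengths are one measure, and electrons give us another. By bond order is meant the Wiberg bond order in the IAO basis, by charge the IAO charge, at B3LYP-D3(BJ)/def2-SVP. How far have the bonds come at the saddle point? The two new contacts appear as N1-C6 with a bond order of 0.35 at the transition state and O3-C8 with a bond order of 0.45. Among the bonds already present in the drawn partners, the calculation has N1-N5 with a bond order of 1.23, C6-C8 with a bond order of 1.40 and N5-O3 with a bond order of 1.25. The two forming bonds have made 41% of their change in bond order on average. The blind forecast that the transition state would be early does not hold: the saddle point is central. Along the path the bonds change in one stage. Between the two molecules, partner A has taken up 0.22 e of charge at the transition state.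

That leaves the energies, and one convention comes first. What follows is electronic energy at ωB97M-V/def2-TZVP on geometries from B3LYP-D3(BJ)/def2-SVP in the gas phase wherever nothing else is named, with each barrier counted from the complex of the two partners. Bringing the two partners into their saddle-point shapes has a cost, and the electronic distortion energy of partner B at B3LYP-D3(BJ)/def2-SVP in the gas phase, 12.0 kcal/mol, is smaller than that of partner A, 26.9 kcal/mol. Set against that cost stands an electronic interaction energy of -23.4 kcal/mol between the two distorted partners at the transition state at B3LYP-D3(BJ)/def2-SVP in the gas phase. For the reaction as a whole, the calculation has a reaction energy of -22.8 kcal/mol in electronic energy between the minima at the two ends of the path at ωB97M-V/def2-TZVP//B3LYP-D3(BJ)/def2-SVP in the gas phase. Now for the climb itself. The barrier in electronic energy above the complex of the two partners in the gas phase, always with the saddle point and the minima on both sides as optimised at B3LYP-D3(BJ)/def2-SVP, comes to 22.1 kcal/mol at B3LYP-D3(BJ)/def2-SVP, 23.4 kcal/mol at B3LYP/6-31G(d), 20.9 kcal/mol at B3LYP-D3(BJ)/6-31G(d), 28.9 kcal/mol at ωB97X-D/def2-TZVP and 26.9 kcal/mol at ωB97M-V/def2-TZVP. The blind forecast of 17.0 kcal/mol for the barrier in electronic energy above the complex of the two partners at ωB97M-V/def2-TZVP//B3LYP-D3(BJ)/def2-SVP in the gas phase was 9.9 kcal/mol too low.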